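Which bonds have to be made and broken, between which labelled atoms, in `CO/[CH:6]=[CH:1]\[CH:7]=[CH2:3].N#C[C:9]#[CH:8]>>CO[C@@H:6]1[CH:1]=[CH:7][CH2:3][CH:8]=[C:9]1C#N`, and what does the calculation give for the barrier of this step?

As drawn, from left to right, this step is a Diels-Alder reaction with an alkyne as the dienophile.

Two bonds form: C3-C8 and C6-C9. Four other bonds keep their atoms and change their order. The diene is methoxybutadiene, a chain of four carbons in the order C6, C1, C7, C3. C6 is one end of the chain and carries the methoxy group and one hydrogen; C3 is the other end, an unsubstituted methylene. As drawn, the methoxy group and C7 stand cis across C1-C6. The dienophile is cyanoacetylene, with the triple bond C8-C9. C9 carries the cyano group and C8 carries one hydrogen. The cyano group and the methoxy group both pass into the product unchanged.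

The two ends of the diene meet the two ends of the triple bond: the methylene end C3 bonds to C8, which bears the hydrogen, and the methoxy-bearing C6 bonds to C9, which bears the cyano group. At the saddle point the reacting atoms form a ring of six atoms. Within the diene chain, C1-C6 drops to a single bond, C3-C7 drops to a single bond, and C1-C7 rises to a double bond. C8-C9, triple as drawn in the alkyne, stands as a double bond in the product.

What is new in the product is a six-membered carbon ring, closed by C3-C8 and C6-C9. C6 now bears the methoxy group and one hydrogen as a stereocentre of the drawn configuration, and C3 bears two hydrogens as a ring methylene.

Barriers from the separated molecules, in electronic energy, in the gas phase, on geometries optimised at B3LYP-D3(BJ)/def2-SVP.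

This step's barrier reads 20.4 kcal/mol at B3LYP/def2-SVP and 11.8 kcal/mol at B3LYP-D3(BJ)/def2-SVP, a move by -8.6 kcal/mol.

Eight of ten of the 78 steps of its class computed alike show a move between -9.8 kcal/mol and -7.3 kcal/mol, with a median of -8.5 kcal/mol: this step lies inside that span.

The barrier at B3LYP/def2-SVP with the class's median added came within 1.3 kcal/mol of the barrier at B3LYP-D3(BJ)/def2-SVP in eight of ten or more of these steps: allow for as much on a next step of the class.

On this step itself 20.4 kcal/mol with the median added gives 11.9 kcal/mol, 0.1 kcal/mol from the 11.8 kcal/mol at B3LYP-D3(BJ)/def2-SVP: within that allowance; with nothing added the two barriers lie 8.6 kcal/mol apart; this step is itself among the 78 steps counted. This step's barrier is better taken from ωB97M-V/def2-TZVP, which on the same geometries gives 19.5 kcal/mol.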